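Question: for the addition of `C[C:8]#[N+:4][O-:3]` to `O=C1C=CC(=O)[C:6](F)=[CH:9]1`, giving `CC1=NO[C@]2(F)C(=O)C=CC(=O)[C@H]12`, how high is the barrier, how long are the two new bonds at the saddle point, and where on the way does the saddle point lie?

The forecaster thought at once of a three-atom unit adding across a ring double bond of the quinone. It reasoned that both new bonds would be made in one step. The forecaster judged the two partners to be electronically unequal, and it expected the two bonds to differ in length at the saddle point.

What the structures show is this. C8 carries the methyl group and is joined to N4, which in turn is joined to O3. C6 carries the fluorine, C9 carries a hydrogen, and each of them stands next to a carbonyl group of the six-membered ring. C8-C9 forms and O3-C6 forms, so a second ring is fused onto the quinone along C9-C6.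

On the lengths, the forecaster argued that the two carbonyl groups would make the double bond electron-poor. It thought that the fluorine would polarise this bond further, so that C9 should be the more electrophilic end, but this is probably mistaken: fluorine gives pi density to C9 and tends to leave C6 the more electrophilic end. On the forecaster's premise, the carbon end of the three-atom unit was expected to attack C9 first. The carbon-carbon bond should therefore be the shorter of the two at the saddle point. The forecaster reasoned that pyramidalising the fluorinated carbon would cost extra, and that cutting its conjugation with the neighbouring carbonyl group would cost as well. For these reasons the oxygen-carbon bond was expected to stay long.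

On the barrier, the forecaster assumed that the linear partner would give up only a small amount on bending. It pictured the quinone as a very reactive partner, which should keep the electronic part of the barrier small. It also reasoned that bringing two molecules into one would take away freedom of translation and rotation, and that this should add to the free energy of activation.

On the position, the forecaster reasoned that two sigma bonds would be won at the price of pi bonds. The step should then release energy, and the saddle point was expected to come early.

Now the calculation, beginning with the names: partner A is `C[C:8]#[N+:4][O-:3]`, which bears O3, N4 and C8, and partner B is `O=C1C=CC(=O)[C:6](F)=[CH:9]1`, which bears C6 and C9. The reacting atoms form a ring of five atoms at the saddle point, and the optimised structure there has C8-C9 at 2.14 Å at the transition state. The forecast of 2.15 Å for C8-C9 is 0.01 Å longer than the calculated value and counts as a hit. The other new bond is found with O3-C6 at 2.25 Å. Concerning this oxygen-carbon distance, the forecast of 2.45 Å for O3-C6 is 0.20 Å longer than the calculated value. The vibration that carries the system over the top appears as a single imaginary frequency of 423i cm-1, and C8-C9 makes up 70% of the stretching of the two forming bonds in the imaginary mode.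

For the energies a convention is needed: energies are given in free energy (low modes after Grimme, 1 atm) at ωB97M-V/def2-TZVP//B3LYP-D3(BJ)/def2-SVP in the gas phase, unless something else is named, and a barrier is counted from the separated molecules. The other functionals can be set beside the reference: with the saddle point and the minima on both sides kept as optimised at B3LYP-D3(BJ)/def2-SVP, the barrier in free energy (low modes after Grimme, 1 atm) above the separated molecules in the gas phase comes to 17.1 kcal/mol at B3LYP-D3(BJ)/def2-SVP, 25.1 kcal/mol at M06-2X/def2-TZVP, 19.8 kcal/mol at PBE0-D3(BJ)/def2-TZVP, 22.6 kcal/mol at ωB97X-D/6-311+G(d,p) and 21.7 kcal/mol at ωB97M-V/def2-TZVP. At the reference level itself the climb comes out as a barrier of 21.7 kcal/mol in free energy (low modes after Grimme, 1 atm) above the separated molecules at ωB97M-V/def2-TZVP//B3LYP-D3(BJ)/def2-SVP in the gas phase. The blind forecast of 16.0 kcal/mol for the barrier in free energy (low modes after Grimme, 1 atm) above the separated molecules at ωB97M-V/def2-TZVP//B3LYP-D3(BJ)/def2-SVP in the gas phase lies 5.7 kcal/mol under the calculated value. Beyond the saddle point the computed balance is a reaction energy in free energy (low modes after Grimme, 1 atm) between the separate, relaxed molecules of the two sides at ωB97M-V/def2-TZVP//B3LYP-D3(BJ)/def2-SVP in the gas phase that comes to -32.2 kcal/mol.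

There remains the question of where the saddle point lies. One definition comes before it: by bond order is meant the Wiberg bond order in the IAO basis, by charge the IAO charge, at B3LYP-D3(BJ)/def2-SVP. Counted in that way, C8-C9 stands at 33% of its change in bond order at the transition state, and O3-C6 stands at 22% of its change in bond order. For the pair, the two forming bonds have made 28% of their change in bond order on average. As to the position, the blind forecast that the transition state would be early holds: this is an early transition state.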